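Start with what hangs on the ring in `CC(C)[c:2]1[cH:3][c:1](O)[n:9][nH:5]1`. It is a five-membered ring of three carbons and two neighbouring nitrogens. C2 carries the isopropyl group and is bonded to N5, the nitrogen that bears a hydrogen. C1 carries the hydroxy group and is bonded to N9, the nitrogen with no hydrogen. C3 is the ring carbon with a hydrogen, and it sits between C1 and C2.

In the product `CC(C)[C:2]12[N:9]([C:1](O)=[CH:3]1)[NH:5]2` one bond has been added across the ring: C2-N9 forms. C2 and N9 both keep N5 as a neighbour, so the new bond closes a ring of three atoms made of C2, N9 and N5. On its other side it closes a ring of four atoms made of C2, C3, C1 and N9. No bond of the ring is cut. C2 ends up with four single bonds, and the one double bond drawn in the product lies between C1 and C3.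

What would one make of this with the structures alone? The forecaster reasoned that the ring gives up its special stability and that two small rings are paid for at once. It thought that the hydroxy and isopropyl groups would offer no help. The product should therefore lie very high above the reactant. For so costly a bond formation the forecaster expected a transition state close to the product in shape, and it reasoned that the barrier should lie just above the reaction energy. It also expected one continuous motion, with no intermediate and no hidden second phase.

Two conventions come before the numbers. For energies, unless something else is named, an energy here is an electronic energy at B3LYP-D3(BJ)/def2-SVP in the gas phase, and a barrier is counted from the minimum at the reactant end of the path. For the bonds, by bond order is meant the Wiberg bond order in the IAO basis.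

The thing to watch along the way is the distance between C2 and N9, the two atoms that have to meet across the ring. Where is the top of the hill? The calculation finds that the transition state lies at 25% of the stretch of the path in which the bonds change. On the position of the transition state: the blind forecast that the transition state would be late does not hold: judged by how far the bond changes have come, the transition state is early.

How high is that top? The calculation gives a barrier of 100.7 kcal/mol in electronic energy above the minimum at the reactant end of the path at B3LYP-D3(BJ)/def2-SVP in the gas phase. On the same geometries the second method gives a barrier of 95.4 kcal/mol in electronic energy above the minimum at the reactant end of the path at ωB97M-V/def2-TZVP//B3LYP-D3(BJ)/def2-SVP in the gas phase. On the height: the blind forecast of 78.0 kcal/mol for the barrier in electronic energy above the minimum at the reactant end of the path at B3LYP-D3(BJ)/def2-SVP in the gas phase came out 22.7 kcal/mol too low.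

Beyond the top, look again at the contact across the ring and at the energy that goes with it. In the middle, at 50% of the stretch of the path in which the bonds change the electronic energy at B3LYP-D3(BJ)/def2-SVP in the gas phase is 97.6 kcal/mol above the minimum at the reactant end of the path, with C2-N9 at 1.76 Å (bond order 0.67). Close to the product end the same two atoms are the ones to check, and at 96% of that stretch the energy is 87.0 kcal/mol, with C2-N9 at 1.55 Å (bond order 0.86).

There remains the question of whether the route hides a second phase. On the shape of the path: the blind forecast that the path would run in one stage holds: along the path the bonds change in one stage.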